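`CO[C:8](C)=[C:6]=O.FC(F)[CH:1]=[O:9]>>CO[C@@:8]1(C)[C:6](=O)[O:9][C@@H:1]1C(F)F`

`CO[C:8](C)=[C:6]=O.C1CC([CH:1]=[O:9])C1>>CO[C@@:8]1(C)[C:6](=O)[O:9][C@@H:1]1C1CCC1`

The pair shown is made of two reactions of a single class: from left to right as drawn, a [2+2] cycloaddition of a ketene with a carbonyl compound to a beta-lactone each time.

What stays the same in both reactions is one partner, `CO[C:8](C)=[C:6]=O`, a ketene in which C6 carries the ketene oxygen and is doubly bonded to C8, and C8 bears a methoxy group and a methyl group. On the left-hand side of the difluoromethyl member this ketene stands beside the aldehyde `FC(F)[CH:1]=[O:9]`; on the left-hand side of the cyclobutyl member it stands beside the aldehyde `C1CC([CH:1]=[O:9])C1`. In each aldehyde, C1 is the carbonyl carbon and O9 its oxygen. Each right-hand side is a single molecule, a beta-lactone with a four-membered ring. Two bonds stand there that the left-hand side lacks, in both members: C8-C1 and C6-O9 form. C8-C6 drops to a single bond, and C1-O9 drops to a single bond. The one group changed from member to member is the substituent on C1: a difluoromethyl group in the difluoromethyl member, a cyclobutyl group in the cyclobutyl member. On each side it sits directly on C1, an atom whose bonds change: on the left-hand side on the carbonyl carbon, on the right-hand side on the ring carbon bonded to O9 and C8, outside the ring.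

Only the medium changes; the reaction energies stay electronic and at B3LYP-D3(BJ)/def2-SVP; lower means further towards the negative; at 1.0 kcal/mol or less apart, two reaction energies are too close to call; one definition serves both members: right-hand side less left-hand side, taken between the separate, relaxed molecules of the two sides; the structures of reactants and products were optimised once, in the gas phase, and both media use them.

The difluoromethyl member has a reaction energy of -46.7 kcal/mol in the gas phase, the cyclobutyl member one of -43.0 kcal/mol; the two differ by 3.7 kcal/mol, with the difluoromethyl member the lower.

For the reaction energy in a conductor-like polarizable continuum model of acetonitrile the calculation returns -47.4 kcal/mol for the difluoromethyl member and -42.0 kcal/mol for the cyclobutyl member: the difluoromethyl member is lower in reaction energy by 5.4 kcal/mol.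

Run the cyclobutyl member's reaction forwards and the difluoromethyl member's backwards, on paper: the energy of that exchange is the cyclobutyl member's reaction energy less the difluoromethyl member's.

Putting the conductor-like model of acetonitrile in place of the gas phase shifts the difluoromethyl member's reaction energy by -0.7 kcal/mol and the cyclobutyl member's by +1.0 kcal/mol; that takes the difference from +3.7 kcal/mol to +5.4 kcal/mol: a change of 1.7 kcal/mol.

The count for this class covers 461 pairs built from 357 reactions: the median shift of a reaction energy is 0.5 kcal/mol in size, the median change of a difference 0.3 kcal/mol; eight in ten differences change by 0.8 kcal/mol or less; 393 pairs can be ranked in the gas phase, and in the conductor-like model of acetonitrile the ranking is unchanged in 383, reversed in none and lost, as too close, in 10; this pair is part of that count.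

In the case of one more pair from this class, no correction is applied: the difference in the gas phase is taken over in the conductor-like model of acetonitrile, and eight times out of ten that misses by 0.8 kcal/mol or less; in 383 of the 393 ranked pairs the lower member stays the same; single reaction energies are shifted more, but less than twice as much: 0.5 kcal/mol against 0.3 kcal/mol in the median; whether the continuum model is right in itself, these counts do not say.

In this pair the difference changes by 1.7 kcal/mol, outside the rule's 0.8 kcal/mol; in the gas phase as in the conductor-like model of acetonitrile, the lower reaction energy belongs to the difluoromethyl member.

How often such an estimate holds was counted on some computed cases of the class; for further cases it may hold less often.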